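Start with the two rings as drawn. The phenyl member is `[CH:3]1=[CH:9][CH2:7][S:5][C:6](c2ccccc2)=[CH:8]1` and the methoxycarbonyl member is `COC(=O)[C:6]1=[CH:8][CH:3]=[CH:9][CH2:7][S:5]1`. Each is a six-membered ring that holds one sulfur, S5, and one saturated carbon, the methylene C7, and S5 sits between C7 and C6. The one thing that differs is the group on C6: a phenyl ring in one member, a methoxycarbonyl group in the other. C6 keeps its three neighbours from start to end, so the group stands on an atom that neither gains nor loses a neighbour, right next to S5, the atom that loses its bond to C7.

The step as drawn for the phenyl member is `c1ccc([C:6]2=[CH:8][CH:3]=[CH:9][CH2:7][S:5]2)cc1>>c1ccc([C:6](=[S:5])/[CH:8]=[CH:3]\[CH:9]=[CH2:7])cc1`, and the other member runs the same way. S5-C7 breaks and the ring opens. S5-C6 rises to a double bond, C8-C6 drops to a single bond, C3-C8 rises to a double bond, C9-C3 drops to a single bond and C7-C9 rises to a double bond. What comes out is an open chain: `C=C/C=C\C(=S)c1ccccc1` from the phenyl member and `C=C/C=C\C(=S)C(=O)OC` from the methoxycarbonyl member.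

The forecaster reasoned that the phenyl ring would help most at the new carbon-sulfur double bond. It argued that this weak double bond would gain strongly from the attached ring. The forecaster mistakenly expected the ester on C6 to form a push-pull system with the ring sulfur in the closed form, though the two stand on the same alkene carbon and are only cross-conjugated. It reasoned that this supposed help would be lost as S5 and C7 separate. The forecaster judged an ester beside a carbon-sulfur double bond to be a poor pairing in the open product. So, on that reasoning, the ester should lower the starting point more than the transition state, while phenyl should lower the transition state more than the starting point. The forecaster expected the phenyl member to have the lower barrier and guessed a figure for the gap between the two members.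

Unless something else is named, barriers are counted from the reactant at its lowest located minimum and given in electronic energy, in the gas phase, at ωB97M-V/def2-TZVP//B3LYP-D3(BJ)/def2-SVP. The blind forecast that the phenyl member would have the lower barrier holds: the barrier in electronic energy above the reactant at its lowest located minimum at ωB97M-V/def2-TZVP//B3LYP-D3(BJ)/def2-SVP in the gas phase for the methoxycarbonyl member, 35.8 kcal/mol, is higher than that for the phenyl member, 33.1 kcal/mol. On the size of that difference, the blind forecast of 2.0 kcal/mol for the gap by which the phenyl member would lie below the other, both barriers taken in electronic energy above the reactant at its lowest located minimum at ωB97M-V/def2-TZVP//B3LYP-D3(BJ)/def2-SVP in the gas phase, came out 0.7 kcal/mol too small, which counts as a hit. From one member to the other, the barrier in electronic energy above the reactant at its lowest located minimum at ωB97M-V/def2-TZVP//B3LYP-D3(BJ)/def2-SVP in the gas phase of the phenyl member lies 2.7 kcal/mol below that of the methoxycarbonyl member. A second pair of barriers stands beside these: the barrier in electronic energy above the reactant at its lowest located minimum at B3LYP-D3(BJ)/def2-SVP in the gas phase for the phenyl member, 25.7 kcal/mol, is lower than that for the methoxycarbonyl member, 28.5 kcal/mol.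

Now a look at the two transition states. By bond order is meant the Wiberg bond order in the IAO basis, by charge the IAO charge, at B3LYP-D3(BJ)/def2-SVP. The transition state is late in both members. The bond to ask about next is S5-C7, the one that breaks. The two members are about the same in the share of its change in bond order that S5-C7 has made and the charge on C7, all at the transition state.

Then the end of the step. The reaction energy in electronic energy between the reactant and the product, each at its lowest located minimum at ωB97M-V/def2-TZVP//B3LYP-D3(BJ)/def2-SVP in the gas phase for the methoxycarbonyl member, 25.3 kcal/mol, is higher than that for the phenyl member, 19.2 kcal/mol.

The atom to look at now is S5, the one bonded to the carbon that bears the group. In the charges, the charge on S5 at the transition state of the phenyl member, -0.05 e, is more negative than that at the transition state of the methoxycarbonyl member, -0.01 e. Does the charge on S5 go along with the barrier in this pair?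

In this pair the lower barrier in electronic energy above the reactant at its lowest located minimum at ωB97M-V/def2-TZVP//B3LYP-D3(BJ)/def2-SVP in the gas phase goes with the more negative charge on S5 at the transition state.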